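I begin with the bonds to make and break, and I read them off this step: `CCS/[CH:9]=[CH:3]/[CH:4]=[CH2:2].COC(=O)C[CH:7]=[O:8]>>CCS[C@@H:9]1[CH:3]=[CH:4][CH2:2][C@H:7](CC(=O)OC)[O:8]1`. Two bonds form: C2-C7 and C9-O8. C7-O8 drops to a single bond. C2-C4 drops to a single bond. C3-C9 drops to a single bond. C4-C3 rises to a double bond. That closes a six-membered ring of C2, C4, C3, C9, O8 and C7. The sulfur with its ethyl group stays on C9. The ester side chain stays on C7.

The step drawn here, read from left to right, is a hetero-Diels-Alder reaction of a diene with a heterodienophile.

Now my questions. How high is the climb to the saddle point? Is that one number, or several? What does each kind of energy give? What does each level of theory give, on the same geometries?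

I need a convention before I touch any energy: unless the sentence names something else, read every energy as electronic energy at ωB97M-V/def2-TZVP on geometries from B3LYP-D3(BJ)/def2-SVP in the gas phase and every barrier as measured from the separated molecules. On that footing, the calculation finds a barrier that comes to 17.8 kcal/mol in electronic energy above the separated molecules at ωB97M-V/def2-TZVP//B3LYP-D3(BJ)/def2-SVP in the gas phase. That is my starting point, and I commit to it.

Now I walk through the kinds of energy, one at a time. The step then has a barrier that comes to 20.4 kcal/mol in electronic energy with zero-point energy above the separated molecules at ωB97M-V/def2-TZVP//B3LYP-D3(BJ)/def2-SVP in the gas phase. I also note the shift on the geometry's own level. Going from electronic energy to electronic energy with zero-point energy at B3LYP-D3(BJ)/def2-SVP in the gas phase raises the barrier, counted from the separated molecules, by 2.6 kcal/mol.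

The enthalpy of activation is the heat taken up at constant pressure in going from the separated molecules to the saddle point. For this kind I write down a barrier that comes to 19.2 kcal/mol in enthalpy above the separated molecules at ωB97M-V/def2-TZVP//B3LYP-D3(BJ)/def2-SVP in the gas phase. Going from electronic energy to enthalpy at B3LYP-D3(BJ)/def2-SVP in the gas phase raises the barrier, counted from the separated molecules, by 1.4 kcal/mol.

On to free energy. I now note a barrier that comes to 34.7 kcal/mol in free energy (harmonic, 1 atm) above the separated molecules at ωB97M-V/def2-TZVP//B3LYP-D3(BJ)/def2-SVP in the gas phase. Going from electronic energy to free energy (harmonic, 1 atm) at B3LYP-D3(BJ)/def2-SVP in the gas phase raises the barrier, counted from the separated molecules, by 16.9 kcal/mol.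

Next I change how the low modes are treated. I get a barrier that comes to 35.4 kcal/mol in free energy (low modes after Grimme, 1 atm) above the separated molecules at ωB97M-V/def2-TZVP//B3LYP-D3(BJ)/def2-SVP in the gas phase.

Now the standard state. The harmonic treatment gives a barrier that comes to 32.8 kcal/mol in free energy (harmonic, 1 M) above the separated molecules at ωB97M-V/def2-TZVP//B3LYP-D3(BJ)/def2-SVP in the gas phase. The low-mode treatment gives a barrier that comes to 33.5 kcal/mol in free energy (low modes after Grimme, 1 M) above the separated molecules at ωB97M-V/def2-TZVP//B3LYP-D3(BJ)/def2-SVP in the gas phase.

I go back to bare electronic energy. I keep the geometries and change the method and basis set. On the geometries optimised at B3LYP-D3(BJ)/def2-SVP, the saddle point's and those of the minima on both sides, the barrier in electronic energy above the separated molecules in the gas phase comes to 10.9 kcal/mol at B3LYP-D3(BJ)/def2-SVP, 10.6 kcal/mol at B3LYP-D3(BJ)/6-31G(d), 15.4 kcal/mol at B3LYP-D3(BJ)/def2-TZVP, 14.9 kcal/mol at M06-2X/6-31G(d) and 17.8 kcal/mol at ωB97M-V/def2-TZVP.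

I take the shifts one at a time. In electronic energy in the gas phase, the change from B3LYP-D3(BJ)/def2-SVP to B3LYP-D3(BJ)/6-31G(d)//B3LYP-D3(BJ)/def2-SVP moves the barrier, counted from the separated molecules, by 0.3 kcal/mol: the two values count as about the same. Then, in electronic energy in the gas phase, the change from B3LYP-D3(BJ)/def2-SVP to B3LYP-D3(BJ)/def2-TZVP//B3LYP-D3(BJ)/def2-SVP raises the barrier, counted from the separated molecules, by 4.5 kcal/mol. And then, in electronic energy in the gas phase, the change from B3LYP-D3(BJ)/def2-SVP to M06-2X/6-31G(d)//B3LYP-D3(BJ)/def2-SVP raises the barrier, counted from the separated molecules, by 4.0 kcal/mol.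

Where does the path end? The step shows a reaction energy of -21.0 kcal/mol in electronic energy between the minima at the two ends of the path at B3LYP-D3(BJ)/def2-SVP in the gas phase. The step shows a reaction energy of -24.3 kcal/mol in electronic energy between the minima at the two ends of the path at ωB97M-V/def2-TZVP//B3LYP-D3(BJ)/def2-SVP in the gas phase.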